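How high is the barrier of `COC(=O)C[C:9](C)([CH3:5])[N+:3](=[O:4])[O-:8]>>COC(=O)C[C:9](C)=[CH2:5].[N:3](=[O:4])[OH:8]`, when one saddle point can be quoted as several different numbers?

Start with the bonds. H5-O8 forms, and H5-C5 and C9-N3 break. In the drawing H5 is bonded to the methyl carbon C5, O8 is an oxygen of the nitro group, and that nitro group is attached to C9 through N3. C5-C9 rises to a double bond, and the products are `C=C(C)CC(=O)OC` and `O=NO`.

The step drawn here, read from left to right, is a five-centre loss of nitrous acid from a nitroalkane.

A saddle point lies between `COC(=O)CC(C)(C)[N+](=O)[O-]` and these products, and your question opens into three others. How high is it? How far does the number move with the kind of energy? How far does it move with the level?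

Here the level is ωB97M-V/def2-TZVP//B3LYP-D3(BJ)/def2-SVP in the gas phase, energies are told in electronic energy and a barrier is measured from the reactant at its lowest located minimum, save where something else is named. For the bare electronic energy, the calculation gives a barrier of 46.1 kcal/mol in electronic energy above the reactant at its lowest located minimum at ωB97M-V/def2-TZVP//B3LYP-D3(BJ)/def2-SVP in the gas phase.

Now walk through the kinds of energy, one at a time, on the same saddle point. With the zero-point energy of the vibrations counted in, the step shows a barrier of 41.0 kcal/mol in electronic energy with zero-point energy above the reactant at its lowest located minimum at ωB97M-V/def2-TZVP//B3LYP-D3(BJ)/def2-SVP in the gas phase. Next comes a barrier of 41.3 kcal/mol in enthalpy above the reactant at its lowest located minimum at ωB97M-V/def2-TZVP//B3LYP-D3(BJ)/def2-SVP in the gas phase. The ladder continues with a barrier of 40.2 kcal/mol in free energy (harmonic, 1 atm) above the reactant at its lowest located minimum at ωB97M-V/def2-TZVP//B3LYP-D3(BJ)/def2-SVP in the gas phase.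

The treatment of low modes after Grimme gives each vibration an entropy between that of a harmonic oscillator and that of a free rotor, nearer the rotor the softer the vibration, while zero-point energy and enthalpy stay harmonic. That treatment yields a barrier of 40.4 kcal/mol in free energy (low modes after Grimme, 1 atm) above the reactant at its lowest located minimum at ωB97M-V/def2-TZVP//B3LYP-D3(BJ)/def2-SVP in the gas phase. And the standard state? Here the calculation has a barrier of 40.2 kcal/mol in free energy (harmonic, 1 M) above the reactant at its lowest located minimum at ωB97M-V/def2-TZVP//B3LYP-D3(BJ)/def2-SVP in the gas phase and a barrier of 40.4 kcal/mol in free energy (low modes after Grimme, 1 M) above the reactant at its lowest located minimum at ωB97M-V/def2-TZVP//B3LYP-D3(BJ)/def2-SVP in the gas phase.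

Up to now the level has stayed put. Keep the geometries of the saddle point and the minima, and swap only the level of the energy. The barrier in electronic energy above the reactant at its lowest located minimum in the gas phase, always with the saddle point and the minima on both sides as optimised at B3LYP-D3(BJ)/def2-SVP, comes to 43.6 kcal/mol at B3LYP-D3(BJ)/def2-SVP, 47.4 kcal/mol at M06-2X/6-311+G(d,p), 44.1 kcal/mol at PBE0-D3(BJ)/def2-TZVP, 45.7 kcal/mol at ωB97X-D/def2-TZVP and 46.1 kcal/mol at ωB97M-V/def2-TZVP.

How does each compare with the level of the geometry itself? For the first comparison, set against B3LYP-D3(BJ)/def2-SVP, M06-2X/6-311+G(d,p)//B3LYP-D3(BJ)/def2-SVP raises the barrier, counted from the reactant at its lowest located minimum, by 3.8 kcal/mol; both barriers are in electronic energy in the gas phase. Next, set against B3LYP-D3(BJ)/def2-SVP, ωB97X-D/def2-TZVP//B3LYP-D3(BJ)/def2-SVP raises the barrier, counted from the reactant at its lowest located minimum, by 2.1 kcal/mol; both barriers are in electronic energy in the gas phase. Then set against B3LYP-D3(BJ)/def2-SVP, PBE0-D3(BJ)/def2-TZVP//B3LYP-D3(BJ)/def2-SVP moves the barrier, counted from the reactant at its lowest located minimum, by 0.5 kcal/mol: the two values count as about the same; both barriers are in electronic energy in the gas phase.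

Where does the step lead once the saddle point is passed? The path ends with a reaction energy of 16.9 kcal/mol in electronic energy between the minima at the two ends of the path at ωB97M-V/def2-TZVP//B3LYP-D3(BJ)/def2-SVP in the gas phase. The same path shows a reaction energy of 20.6 kcal/mol in electronic energy between the minima at the two ends of the path at B3LYP-D3(BJ)/def2-SVP in the gas phase.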